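The step as drawn is `CC(N)/[C:6](C)=[CH:3]/[N:9]=[CH:2]\C>>C[C@H](N)[C@:6]1(C)/[N+:9](=[CH:2]/C)[CH-:3]1`. The class of this step gathers steps that start from one molecule, drawn from a public data set and recomputed alike, in each of which, as here, a carbon-nitrogen bond forms and a carbon-carbon double bond becomes a single bond. For the class it counts which bonds change and which of them share an atom, nothing else in the molecule; no member has more than 10 non-hydrogen atoms. In the reactant, C6 carries a methyl group and an aminoethyl group whose primary amino group stands on the carbon attached to C6. C3 carries one hydrogen and is joined to C6 by a double bond and to N9 by a single bond. N9 has no hydrogen; its second carbon neighbour is C2, reached by a double bond. C2 carries one hydrogen and a methyl group. The reactant is open-chain and uncharged, with the four atoms C6, C3, N9 and C2 in a row and a double bond at each end of that row. C6 and N9 are separated by C3 alone. In the step, C6-N9 forms, and C6-C3 drops to a single bond. The new bond closes a three-membered ring of C6, C3 and N9. N9 now bears a formal positive charge, C3 a formal negative charge beside its hydrogen, and C6, drawn with a defined configuration, four single bonds. On geometries from B3LYP-D3(BJ)/def2-SVP throughout: electronic energies in the gas phase, with barriers from the minimum at the reactant end of the path. At B3LYP-D3(BJ)/def2-SVP this step's barrier is 62.6 kcal/mol, at ωB97M-V/def2-TZVP 64.8 kcal/mol: a move by +2.2 kcal/mol. Its class, 96 steps computed alike, has a median of -0.5 kcal/mol for that change, with eight of ten from -3.4 kcal/mol to +2.8 kcal/mol: this step lies inside that span. A small median move, -0.5 kcal/mol: the allowance is what to mind; for a next step of this class computed alike, add the class's median to its barrier at B3LYP-D3(BJ)/def2-SVP and allow 3.3 kcal/mol either way for the barrier at ωB97M-V/def2-TZVP: of the steps counted, eight of ten or more bear that out. Taken as it is, this step's barrier at B3LYP-D3(BJ)/def2-SVP misses the one at ωB97M-V/def2-TZVP by 2.2 kcal/mol; once the median is added the distance is 2.7 kcal/mol (the sum: 62.1 kcal/mol): within the allowance; for this one step adding the median widens the miss. This step belongs to the 96 steps counted.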